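`C/[CH:6]=[CH:2]/[CH+][C:8](F)=[CH2:7]`

Which bonds have to be made and broken among C2, C6, C7 and C8 in `C/[CH:6]=[CH:2]/[CH+][C:8](F)=[CH2:7]>>C[C@@H:6]1[CH2:7][C+:8](F)C=[CH:2]1`? The step drawn here, read from left to right, is a 4 pi electrocyclic ring closure of a pentadienyl cation. The new bond is C7-C6, joining the two ends of the five-carbon chain. No bond breaks outright. C7-C8 drops to a single bond, and C2-C6 drops to a single bond.

What sits at the reacting atoms in the reactant? The chain runs C7, C8, an unlabelled carbon, C2, C6, and a methyl group on C6 stands outside it as a sixth carbon. C7 is a methylene end with two hydrogens. C8 bears the fluorine and no hydrogen. The unlabelled carbon between C8 and C2 holds one hydrogen and the formal positive charge. C2 bears one hydrogen, and C6 bears one hydrogen beside its methyl group. The double bond between C2 and C6 is drawn trans, with the methyl group and the cationic carbon on opposite sides of it.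

What is new in the product? The structure `C[C@H:6]1[CH:2]=C[C+:8](F)[CH2:7]1` holds a five-membered carbon ring, closed by the new bond C7-C6. C7 is now a ring methylene, and C6 is a ring carbon with four different substituents: the methyl group, a hydrogen, C7 and C2. The formal positive charge stands on C8, which still bears the fluorine, and the one double bond of the ring joins C2 to the carbon that held the charge in the reactant.

Barriers from the reactant at its lowest located minimum, in electronic energy, in the gas phase, on geometries optimised at B3LYP-D3(BJ)/def2-SVP. This step's barrier reads 15.2 kcal/mol at B3LYP-D3(BJ)/def2-SVP and 15.1 kcal/mol at B3LYP-D3(BJ)/def2-TZVP, a move by -0.1 kcal/mol. The 188 steps of its class computed alike show 0.0 kcal/mol in the median for that change, eight of ten between -0.8 kcal/mol and +0.4 kcal/mol: this step lies inside that span. The class's median move, 0.0 kcal/mol, is small: what counts on a next step of this class computed alike is the allowance: the barrier at B3LYP-D3(BJ)/def2-SVP with the median added came within 0.8 kcal/mol of the barrier at B3LYP-D3(BJ)/def2-TZVP in eight of ten or more of these steps. For this step too the sum came within the allowance: 15.2 kcal/mol, 0.1 kcal/mol from its barrier at B3LYP-D3(BJ)/def2-TZVP; taken as it is, the barrier at B3LYP-D3(BJ)/def2-SVP misses that at B3LYP-D3(BJ)/def2-TZVP by 0.1 kcal/mol; this step is itself among the 188 steps counted.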